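`COC(=O)[C@:7]12[C@@H](C)[C@H](SC)[C@H:4]([CH:3]=[CH:8]1)[O:1][C:2]2=O`

The bonds to account for are C7-C2 and C4-O1: `COC(=O)[C@:7]12[C@@H](C)[C@H](SC)[C@H:4]([CH:3]=[CH:8]1)[O:1][C:2]2=O>>COC(=O)[C:7]1=[CH:8][CH:3]=[CH:4][C@@H](SC)[C@@H]1C.O=[C:2]=[O:1]`. Reading the reactant now, for my own later use. Its all-carbon ring has six atoms and one carbon-carbon double bond. Across that ring runs a link of two atoms, a ring oxygen and a carbonyl carbon, and this makes the molecule a cyclic ester as well as a methyl ester. C7 is the quaternary carbon: it is bonded to C8, to C2 and to a ring carbon carrying a methyl group, and it bears the methyl ester group. C4 carries one hydrogen and is bonded to C3, to O1 and to a ring carbon carrying a methylthio group. C3 and C8 are the two alkene carbons, with one hydrogen on each. C2 holds its carbonyl oxygen besides O1. Both of the named bonds break, and the two-atom link comes away as carbon dioxide, with O1-C2 rising to a double bond. In the ring, C7-C8 and C3-C4 each rise to a double bond, and C8-C3 drops to a single bond. C7 now bears the ester group on a double bond, and C4 keeps its hydrogen on a double bond.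

42 reactions that we have computed ourselves make up a card (the numbers of one class's reactions, counted together) of this reaction's class: each is, as drawn, a retro-Diels-Alder loss of carbon dioxide from the bicyclic adduct of a 2-pyrone and an alkene; all of them start from the adduct of a 2-pyrone and an (E)-1,2-disubstituted alkene. Measured from the minimum at the reactant end of the path, every barrier here is an electronic energy at ωB97M-V/def2-TZVP//B3LYP-D3(BJ)/def2-SVP in the gas phase. From 35.5 kcal/mol to 39.2 kcal/mol run the middle eight tenths of the card's barriers; the median of all is 38.3 kcal/mol. The card's test on itself: each member is left out in turn and given the median of the others; the mean absolute error is 1.2 kcal/mol, and 76% of the estimates lie within two kcal/mol. This reaction's own estimate, made without it, is 38.3 kcal/mol. This reaction's own calculation finds a barrier of 32.9 kcal/mol. Among the card's barriers this one lies under the lower end of the span that holds eight of ten. The estimate is 5.4 kcal/mol too high; this miss is larger than the card's mean error, 1.2 kcal/mol. At the saddle point, C7-C2 spans 1.77 Å to 1.89 Å over the card's middle eight tenths, is estimated at 1.79 Å and calculated at 1.79 Å; C4-O1 spans 2.08 Å to 2.22 Å over the card's middle eight tenths, is estimated at 2.18 Å and calculated at 2.15 Å.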